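`[cH:1]1[cH:2][n:9][n:6][cH:4][n:3]1.CC(=O)[C:8](C)=[CH2:7]>>CC(=O)[C@@:8]1(C)[C@@H:2]2[CH:1]=[N:3][C@@H:4]([N:6]=[N:9]2)[CH2:7]1`

`[cH:1]1[cH:2][n:9][n:6][cH:4][n:3]1.C[C:8](C)=[CH2:7]>>C[C:8]1(C)[C@H:2]2[CH:1]=[N:3][C@H:4]([N:6]=[N:9]2)[CH2:7]1`

The pair shown is made of two reactions of a single class: each time, from left to right as drawn, a Diels-Alder reaction of an azine with an alkene or allene.

One change between the two drawings: the acetyl member carries an acetyl group on C8 where the methyl member carries a methyl group. Left-hand side, both members: the azine ring, running C1, C2, N9, N6, C4, N3, plus an alkene with its double bond between C7 and C8, C7 being a methylene end. Right-hand side, both members: one bicyclic molecule, with C2 and C4 as bridgeheads joined by three two-atom bridges: C1 and N3, N9 and N6, C8 and C7. Two bonds form, C2-C8 and C4-C7, and none breaks. C8-C7 drops to a single bond. In the azine ring, N9-N6 rises to a double bond and C1-N3 rises to a double bond, while C2-N9, N6-C4, C1-C2 and C4-N3 each drop to a single bond. Now the changed group: in each member it is attached directly to C8, an atom whose bonds change. On the left C8 is an alkene carbon; on the right it is a ring carbon bonded to C2 and C7.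

A difference of 1.0 kcal/mol or less is too close to call; above that, the lower reaction energy is the more negative or less positive one; neither the kind of energy nor the medium changes: each number is an electronic reaction energy in the gas phase; a reaction energy is, for both members, the difference between the separate, relaxed molecules of the two sides, left-hand side subtracted from right-hand side; reactants and products keep the structures optimised at B3LYP-D3(BJ)/def2-SVP, at whichever level their energy is computed.

At B3LYP/def2-SVP the acetyl member shows a reaction energy of -1.7 kcal/mol, the methyl member one of -4.4 kcal/mol, so that the methyl member lies 2.7 kcal/mol lower.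

Taken at B3LYP-D3(BJ)/def2-SVP, the reaction energy is -11.9 kcal/mol in the acetyl member's case and -13.7 kcal/mol in the methyl member's, so that the methyl member lies 1.8 kcal/mol lower.

Run the methyl member's reaction forwards and the acetyl member's backwards, on paper: the energy of that exchange is the methyl member's reaction energy less the acetyl member's.

On going from B3LYP/def2-SVP to B3LYP-D3(BJ)/def2-SVP the reaction energy of the acetyl member shifts by -10.2 kcal/mol, the one of the methyl member by -9.3 kcal/mol; with its sign, the difference is -2.7 kcal/mol before and -1.8 kcal/mol after the change, 0.9 kcal/mol apart.

Within the class (319 counted pairs from 277 reactions), 1.0 kcal/mol is the median size of a difference's change, 10.3 kcal/mol that of a reaction energy's shift; in eight pairs out of ten the change is 2.0 kcal/mol or less; a lower member can be named at B3LYP/def2-SVP in 261 pairs: at B3LYP-D3(BJ)/def2-SVP the same member is lower in 209, the other in 1, and the call is too close in 51; the pairs counted for the class include this pair.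

Looking ahead to the next pair of this class, estimate the difference at B3LYP-D3(BJ)/def2-SVP by the one at B3LYP/def2-SVP; eight times out of ten the two lie within 2.0 kcal/mol; the lower member stays the lower in 209 of 261 pairs that can be ranked; single reaction energies are shifted at least twice as much, 10.3 kcal/mol against 1.0 kcal/mol in the median; the 2.0 kcal/mol reflects how the differences scatter, not how accurate either level is.

This pair: a change of 0.9 kcal/mol in the difference, within the 2.0 kcal/mol that covers eight pairs in ten; at B3LYP/def2-SVP as at B3LYP-D3(BJ)/def2-SVP, the lower reaction energy belongs to the methyl member.

How often such an estimate holds was counted on some computed cases of the class; for further cases it may hold less often.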